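Start with what sits on each reacting atom. One molecule is `Clc1ccc(/[CH:2]=[S+:5]/[O-:8])cc1`: C2 bears a hydrogen and a chlorophenyl ring and is double-bonded to S5, and S5 in turn carries O8. As drawn, S5 has a formal positive charge and O8 a formal negative one. The other molecule is `C[C:1]#[C:6]Br`, with a triple bond between C1 and C6. C1 bears a methyl group and C6 bears the bromine. The chain C2, S5, O8 thus has two ends to offer, and the alkyne has two different carbons to receive them.

How can the ends meet the carbons? There are two ways, and each makes two new bonds. In one, C2-C6 forms and O8-C1 forms, with the bromo-bearing carbon bonding to carbon: `Clc1ccc(/[CH:2]=[S+:5]/[O-:8])cc1.C[C:1]#[C:6]Br>>C[C:1]1=[C:6](Br)[C@@H:2](c2ccc(Cl)cc2)[S:5][O:8]1`. In the other, the pairs swap: C2-C1 forms and O8-C6 forms, with the bromo-bearing carbon bonding to oxygen: `Clc1ccc(/[CH:2]=[S+:5]/[O-:8])cc1.C[C:1]#[C:6]Br>>C[C:1]1=[C:6](Br)[O:8][S:5][C@@H:2]1c1ccc(Cl)cc1`. Both ways share the rest of the change. C2-S5 drops to a single bond, and the triple bond between C1 and C6 becomes a double bond in the ring. Each product is a five-membered ring of C1, C6, C2, S5 and O8. In one ring the bromine stands next to C2 and the methyl group next to O8, and in the other these two groups trade places.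

Which pairing should come to the lower barrier? From the structures the forecaster reasoned that C2 would be the soft, electron-rich end of the chain. It reasoned that O8 would be the harder end and would pair with whichever alkyne carbon was left richer in electron density. The forecaster expected that the methyl group on C1 would push density toward C6. It thought that the bromine would withdraw from C6 inductively and would enrich the remote C1 through its lone pairs. The forecaster judged that C6 should be the better acceptor for C2. The forecaster thought that O8 would then bond to C1 in an electronically matched pairing. The forecaster thought that the aryl ring meeting the bromine would cost something and narrow the difference. The forecaster expected that the bromo-bearing carbon at carbon path would have the lower barrier, and it guessed a size for the gap.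

What follows is electronic energy at ωB97M-V/def2-TZVP on geometries from B3LYP-D3(BJ)/def2-SVP in the gas phase wherever nothing else is named, with each barrier counted from the separated molecules. The blind forecast that the bromo-bearing carbon at carbon path would have the lower barrier holds: the barrier in electronic energy above the separated molecules at ωB97M-V/def2-TZVP//B3LYP-D3(BJ)/def2-SVP in the gas phase on the bromo-bearing carbon at oxygen path, 20.9 kcal/mol, is higher than that on the bromo-bearing carbon at carbon path, 17.8 kcal/mol. On the size of the gap, the blind forecast of 2.5 kcal/mol for the gap by which the bromo-bearing carbon at carbon path would lie below the other, both barriers taken in electronic energy above the separated molecules at ωB97M-V/def2-TZVP//B3LYP-D3(BJ)/def2-SVP in the gas phase, came out 0.6 kcal/mol too small, which counts as a hit.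

Now the two paths side by side. The bromo-bearing carbon at carbon path is favoured over the bromo-bearing carbon at oxygen path, of the paths computed. The barrier in electronic energy above the separated molecules at ωB97M-V/def2-TZVP//B3LYP-D3(BJ)/def2-SVP in the gas phase of the bromo-bearing carbon at carbon path lies 3.1 kcal/mol below that of the bromo-bearing carbon at oxygen path.

How far have the new bonds come at each saddle point? On both paths the reacting atoms form a ring of five atoms there. The charges are IAO charges and the bond orders are of Wiberg's kind, in the IAO basis, at B3LYP-D3(BJ)/def2-SVP. C2-C6 stands at 30% of its change in bond order at the transition state of the bromo-bearing carbon at carbon path, and O8-C1 stands at 25% of its change in bond order. C2-C1 stands at 29% of its change in bond order at the transition state of the bromo-bearing carbon at oxygen path, and O8-C6 stands at 27% of its change in bond order. C2-C1 and O8-C6 are about equally far along at the transition state of the bromo-bearing carbon at oxygen path. Where do the two saddle points lie along their paths? The transition state is early in both paths.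

Next come the charges on the reacting atoms. The charge on C2 at the transition state of the bromo-bearing carbon at oxygen path, -0.29 e, and that at the transition state of the bromo-bearing carbon at carbon path, -0.27 e, are about the same. The bromo-bearing carbon at carbon path shows O8 with a charge of -0.71 e at the transition state of the bromo-bearing carbon at carbon path, along with C6 with a charge of -0.24 e and C1 with a charge of 0.06 e. The bromo-bearing carbon at oxygen path shows O8 with a charge of -0.69 e at the transition state of the bromo-bearing carbon at oxygen path, along with C1 with a charge of -0.08 e and C6 with a charge of -0.12 e.

What of the two rings once closed? On the product side, the reaction energy in electronic energy between the separate, relaxed molecules of the two sides at ωB97M-V/def2-TZVP//B3LYP-D3(BJ)/def2-SVP in the gas phase on the bromo-bearing carbon at carbon path, -58.3 kcal/mol, is lower than that on the bromo-bearing carbon at oxygen path, -55.2 kcal/mol. One more look at the two barriers remains: the barrier in electronic energy above the separated molecules at B3LYP-D3(BJ)/def2-SVP in the gas phase on the bromo-bearing carbon at carbon path, 8.3 kcal/mol, is lower than that on the bromo-bearing carbon at oxygen path, 11.6 kcal/mol.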